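`Fc1ccccc1[C:1]#[N+:6][O-:9].C[C:7]#[CH:8]>>C[c:7]1[o:9][n:6][c:1](-c2ccccc2F)[cH:8]1`

`Fc1ccccc1[C:1]#[N+:6][O-:9].FC(F)(F)[C:7]#[CH:8]>>Fc1ccccc1-[c:1]1[n:6][o:9][c:7](C(F)(F)F)[cH:8]1`

The two reactions drawn here belong to one class: read from left to right, each is a 1,3-dipolar cycloaddition of a nitrile oxide to an alkyne.

What stays the same in both: the nitrile oxide. It has an ortho-fluorophenyl ring on C1, C1 is triply bonded to N6, and N6 carries O9, with the formal plus on N6 and the formal minus on O9. The partner in the methyl member and in the trifluoromethyl member is a terminal alkyne, with C7 triply bonded to C8 and a hydrogen on C8. The bond changes are the same in both members. Two bonds form, C1-C8 and O9-C7, and no bond breaks outright. C1-N6 drops to a double bond in the drawn ring, and C8-C7 drops to a double bond as well. C1 joins C8 and O9 joins C7, so the three atoms of the nitrile oxide and the two alkyne carbons close one ring.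

One group is changed, the one on C7: a methyl group in the methyl member, a trifluoromethyl group in the trifluoromethyl member. C7 gains the new bond to O9, so the group stands directly on a reacting atom, and its own bonds stay as drawn. The products are isoxazoles, five-membered rings that run O9, N6, C1, C8, C7 and back to O9. Each has the fluorophenyl ring on C1, a hydrogen on C8, and the varied group on C7, next to O9.

Either member's barrier starts from the separated molecules; the numbers compared are electronic energies at B3LYP-D3(BJ)/def2-SVP; one set of geometries, from the gas phase, serves both media; gaps of 1.0 kcal/mol or less are left uncalled.

In the gas phase one finds a barrier of 10.9 kcal/mol for the methyl member and of 8.3 kcal/mol for the trifluoromethyl member: the two lie 2.6 kcal/mol apart, and the trifluoromethyl member has the lower barrier.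

In a conductor-like polarizable continuum model of toluene the calculation gives 11.9 kcal/mol for the methyl member and 9.1 kcal/mol for the trifluoromethyl member; the gap is 2.8 kcal/mol, and the lower barrier is the trifluoromethyl member's.

With the change of medium the methyl member's barrier moves by +1.0 kcal/mol and the trifluoromethyl member's by +0.8 kcal/mol; with its sign, as the trifluoromethyl member's barrier less the methyl member's, the gap reads -2.6 kcal/mol and then -2.8 kcal/mol: a move of 0.2 kcal/mol.

For the 342 pairs counted in this class, which 234 reactions make up, the median size of a barrier's move is 1.1 kcal/mol, that of a gap's move 0.2 kcal/mol; 0.5 kcal/mol or less is the move of eight gaps in ten; the order that is called in the gas phase, in 180 pairs, stands in the conductor-like model of toluene in 162, is turned round in none and is too close to call in 18; this pair is one of those counted.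

As for a further pair of this class, carry the gap over from the gas phase to the conductor-like model of toluene unchanged and allow 0.5 kcal/mol, which covers eight cases of ten; against a gap's 0.2 kcal/mol, a barrier's own median move is 1.1 kcal/mol: twice as much or more; the 0.5 kcal/mol comes from the spread of the gaps' moves and says nothing of the error of the continuum model.

This pair's own move of the gap, 0.2 kcal/mol, lies within the 0.5 kcal/mol that covers eight cases of ten; the pair's order holds: the trifluoromethyl member has the lower barrier in the gas phase and in the conductor-like model of toluene.

How often such an estimate holds was counted on some computed cases of the class; for further cases it may hold less often.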